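In `C/[CH:8]=[CH:4]\C` each of the two doubly bonded carbons, C8 and C4, carries one methyl group and one hydrogen. In `C[NH:7][NH:9][NH2:3]` three nitrogens stand in a row: N7 carries a methyl group, N9 sits in the middle, and N3 at the other end carries H3 and a second hydrogen. What has to change? The H3-C4 bond forms and the N7-C8 bond forms, while the N3-H3 bond breaks and the N9-N7 bond breaks. N9-N3 rises to a double bond and C4-C8 drops to a single bond, which leaves `CCC(C)NC` and `[H]/N=N/[H]`. At the saddle point the reacting atoms form a ring of six atoms.

That saddle point and the minima on both sides were optimised at B3LYP-D3(BJ)/def2-SVP, and each further level is a single point on those structures. A barrier belongs to a level, so three things need asking. How high is it where the structures were found? What do the other levels give? In which direction, and by how much, does each one differ?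

For the energies, what follows is electronic energy at B3LYP-D3(BJ)/def2-SVP in the gas phase wherever nothing else is named, with each barrier counted from the separated molecules. The optimised saddle point comes with a 47.6 kcal/mol barrier in electronic energy above the separated molecules at B3LYP-D3(BJ)/def2-SVP in the gas phase. The first single point brings a 56.3 kcal/mol barrier in electronic energy above the separated molecules at B3LYP/def2-SVP//B3LYP-D3(BJ)/def2-SVP in the gas phase. The second, with another functional and another basis set, brings a 54.0 kcal/mol barrier in electronic energy above the separated molecules at M06-2X/def2-TZVP//B3LYP-D3(BJ)/def2-SVP in the gas phase.

And the energy between the two sides of the reaction? The optimised minima give a -16.9 kcal/mol reaction energy in electronic energy between the separate, relaxed molecules of the two sides at B3LYP-D3(BJ)/def2-SVP in the gas phase. The first single point gives a -15.1 kcal/mol reaction energy in electronic energy between the separate, relaxed molecules of the two sides at B3LYP/def2-SVP//B3LYP-D3(BJ)/def2-SVP in the gas phase, and the second gives a -17.0 kcal/mol reaction energy in electronic energy between the separate, relaxed molecules of the two sides at M06-2X/def2-TZVP//B3LYP-D3(BJ)/def2-SVP in the gas phase.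

What remains is the size and direction of each gap in the barrier, counted against the level of the optimisation. For the first single point, going from B3LYP-D3(BJ)/def2-SVP to B3LYP/def2-SVP//B3LYP-D3(BJ)/def2-SVP, in electronic energy in the gas phase, raises the barrier, counted from the separated molecules, by 8.7 kcal/mol. For the second, going from B3LYP-D3(BJ)/def2-SVP to M06-2X/def2-TZVP//B3LYP-D3(BJ)/def2-SVP, in electronic energy in the gas phase, raises the barrier, counted from the separated molecules, by 6.4 kcal/mol.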